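`[H]/[N:7]=[C:2](/[CH:9]=[CH:4]\C)[N:1](C)N`

Two bonds carry this step: N1-C4 forms and N1-C2 breaks. The starting material is `[H]/[N:7]=[C:2](/[CH:9]=[CH:4]\C)[N:1](C)N`. Here N1, the nitrogen that holds a methyl group and an amino group, sits on C2, the carbon that is also doubly bonded to N7. From C2 the chain runs through C9 to C4, with a double bond between C9 and C4 and a methyl group at the end. The product is `C[CH:4]([CH:9]=[C:2]=[NH:7])[N:1](C)N`. N1 has left C2 and now sits on C4, with its methyl and amino groups still attached. In the drawings C9-C4 drops to a single bond and C2-C9 rises to a double bond, so C2 ends up with a double bond on each side, one to C9 and one to N7.

What does the saddle point look like? Four of the five reacting atoms, N1, C2, C9 and C4, form a ring there, and the C2-N7 bond lies outside that ring.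

How high is the climb for moving a nitrogen along this short chain, and how does the number depend on the level that is asked? The structures of the saddle point and of the minima on both sides come from B3LYP-D3(BJ)/def2-SVP; the other levels are single points on those structures. A word on conventions comes before any energy: energies are given in electronic energy at B3LYP-D3(BJ)/def2-SVP in the gas phase, unless something else is named, and a barrier is counted from the minimum at the reactant end of the path.

For the migration of N1 the calculation finds a barrier of 58.0 kcal/mol in electronic energy above the minimum at the reactant end of the path at B3LYP-D3(BJ)/def2-SVP in the gas phase. What does the product side cost? The same level returns an 18.9 kcal/mol reaction energy in electronic energy between the minima at the two ends of the path at B3LYP-D3(BJ)/def2-SVP in the gas phase.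

Next comes the level of the same name taken without the added correction term. It yields a barrier of 59.0 kcal/mol in electronic energy above the minimum at the reactant end of the path at B3LYP/def2-SVP//B3LYP-D3(BJ)/def2-SVP in the gas phase. Its value for the product side is an 18.3 kcal/mol reaction energy in electronic energy between the minima at the two ends of the path at B3LYP/def2-SVP//B3LYP-D3(BJ)/def2-SVP in the gas phase. As for the difference, set against B3LYP-D3(BJ)/def2-SVP, B3LYP/def2-SVP//B3LYP-D3(BJ)/def2-SVP moves the barrier, counted from the minimum at the reactant end of the path, by 0.9 kcal/mol, which counts as about the same, both in electronic energy in the gas phase.

The third level has a different name in both of its parts. For the saddle point it delivers a barrier of 58.9 kcal/mol in electronic energy above the minimum at the reactant end of the path at M06-2X/def2-TZVP//B3LYP-D3(BJ)/def2-SVP in the gas phase. Between the two ends it has a 16.1 kcal/mol reaction energy in electronic energy between the minima at the two ends of the path at M06-2X/def2-TZVP//B3LYP-D3(BJ)/def2-SVP in the gas phase. For the barrier, set against B3LYP-D3(BJ)/def2-SVP, M06-2X/def2-TZVP//B3LYP-D3(BJ)/def2-SVP moves the barrier, counted from the minimum at the reactant end of the path, by 0.8 kcal/mol, which counts as about the same, both in electronic energy in the gas phase.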